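`F[C:5]F.O=C[C:1](Cl)=[CH2:4]`

C1 carries a chlorine atom and an aldehyde group and is doubly bonded to C4, a methylene end; C5 is a carbon with two fluorine atoms on it: `F[C:5]F.O=C[C:1](Cl)=[CH2:4]>>O=C[C@:1]1(Cl)[C:5](F)(F)[CH2:4]1`.

The step drawn here, read from left to right, is an addition of a singlet carbene to an alkene (cyclopropanation).

Which molecules stand on each side? On the left stand two: the free carbene, with C5 bonded to its fluorine atoms alone, and an open-chain alkene that is also an aldehyde. On the right stands one molecule, a cyclopropane whose ring atoms are C1, C4 and C5.

Which bonds are new, and which are gone? C5-C4 and C5-C1 are new on the product side. C4-C1 drops to a single bond, and the drawing shows no bond gone outright.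

What does C1 carry on the product side? It bears four different groups, and the drawing gives it one definite configuration.

The energies are electronic, in the gas phase; both levels are run on one set of geometries, from B3LYP-D3(BJ)/def2-SVP; each reaction energy is taken between the separate, relaxed molecules of the two sides.

This step's reaction energy reads -50.4 kcal/mol at B3LYP-D3(BJ)/def2-SVP and -42.1 kcal/mol at B3LYP-D3(BJ)/def2-TZVP: the reaction energy shifts by +8.3 kcal/mol.

For this class (153 counted steps), the shift has its median at +9.4 kcal/mol; +8.7 kcal/mol to +10.1 kcal/mol holds eight of ten; this step, one of those counted, lies under that span.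

Given a further step of the class, the reaction energy at B3LYP-D3(BJ)/def2-TZVP is estimated as the one at B3LYP-D3(BJ)/def2-SVP plus 9.4 kcal/mol; 0.7 kcal/mol is the margin, that span's farthest reach from its median; what the margin covers is the shift's spread among the counted steps, not the error of either level.

For this step the rule yields -50.4 kcal/mol plus 9.4 kcal/mol, that is -41.0 kcal/mol; at B3LYP-D3(BJ)/def2-TZVP the calculation gives -42.1 kcal/mol; the two values lie 1.1 kcal/mol apart, outside the margin; taken over unchanged, the value at B3LYP-D3(BJ)/def2-SVP would lie 8.3 kcal/mol from the one at B3LYP-D3(BJ)/def2-TZVP.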